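Let me read the drawing first. The ethoxycarbonyl member runs `[CH:9]#[N+:6][CH2-:3].CCOC(=O)[CH:8]=[C:7](C)C>>CCOC(=O)[C@H:8]1[CH:9]=[N:6][CH2:3][C:7]1(C)C`. The phenoxy member brings `C[C:7](C)=[CH:8]Oc1ccccc1` to the same partner, `[CH:9]#[N+:6][CH2-:3]`. Both alkenes carry two methyl groups on C7 and one hydrogen on C8. The varied group stands on C8 itself: an ester group in one member, a phenoxy group in the other. Two bonds form: C9-C8 and C3-C7. C8-C7 drops to a single bond, and C9-N6 drops from a triple to a double bond. The product as drawn holds a five-membered ring. The varied group, then, sits on an atom that gains a bond. I commit to that reading and move on.

Now the forecaster's line of thought. The forecaster reasoned that the carbanion end C3 would be strongly nucleophilic. The forecaster reasoned that the ester group would pull electron density out of the double bond and make C7 the electrophilic position. In the forecaster's view, the phenoxy group would do the opposite and put electron density on C7. The forecaster judged that the two alkenes would sit at opposite ends of the electronic range. It expected the ethoxycarbonyl member to have the lower barrier, and it guessed a figure for the gap.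

The setting, unless another is named: electronic energy, ωB97M-V/def2-TZVP//B3LYP-D3(BJ)/def2-SVP, the gas phase, with a barrier measured from the separated molecules.

The blind forecast that the ethoxycarbonyl member would have the lower barrier holds: the barrier in electronic energy above the separated molecules at ωB97M-V/def2-TZVP//B3LYP-D3(BJ)/def2-SVP in the gas phase for the phenoxy member, 11.9 kcal/mol, is higher than that for the ethoxycarbonyl member, 7.9 kcal/mol. On the size of the gap, the blind forecast of 8.0 kcal/mol for the gap by which the ethoxycarbonyl member would lie below the other, both barriers taken in electronic energy above the separated molecules at ωB97M-V/def2-TZVP//B3LYP-D3(BJ)/def2-SVP in the gas phase, came out 4.0 kcal/mol too large. I write the effect of the change on C8 down plainly: the barrier in electronic energy above the separated molecules at ωB97M-V/def2-TZVP//B3LYP-D3(BJ)/def2-SVP in the gas phase of the phenoxy member lies 4.0 kcal/mol above that of the ethoxycarbonyl member.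

I go to the transition states now. The bond orders are of Wiberg's kind, in the IAO basis, at B3LYP-D3(BJ)/def2-SVP. The transition state is early in both members.

The varied group stands on C8. The bonds to ask about are C9-C8 and then C3-C7. I take the ester group's member first: C3-C7 at the transition state of the ethoxycarbonyl member, 2.37 Å, is shorter than C9-C8, 2.46 Å. I set the phenoxy group's member beside it: C9-C8 at the transition state of the phenoxy member, 2.48 Å, is longer than C3-C7, 2.35 Å. Member against member, the two members are about the same in the C9-C8 distance, the C3-C7 distance and the mean share of their change in bond order that the two forming bonds have made, all at the transition state.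

How evenly do the two bonds change? The synchronicity at the transition state of the ethoxycarbonyl member, 0.83, is smaller than that at the transition state of the phenoxy member, 0.93. I look at the phenoxy member's own two bonds once again: at the transition state of the phenoxy member, C3-C7 and C9-C8 are about equally far along.

Where does the step end? The reaction energy in electronic energy between the separate, relaxed molecules of the two sides at ωB97M-V/def2-TZVP//B3LYP-D3(BJ)/def2-SVP in the gas phase for the ethoxycarbonyl member, -72.5 kcal/mol, and that for the phenoxy member, -72.2 kcal/mol, are about the same.

I close on a second pair of barriers: the barrier in electronic energy above the separated molecules at B3LYP-D3(BJ)/def2-SVP in the gas phase for the phenoxy member, 8.5 kcal/mol, is higher than that for the ethoxycarbonyl member, 5.2 kcal/mol.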